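`COC(=O)[C:1]1=[CH:4][C@@H:2]2[C@@H](Cl)[C@H](C)[C@H:8]1[O:3][C:5]2=O`

The ester group sits on C1 in the step as drawn, `COC(=O)[C:1]1=[CH:4][C@@H:2]2[C@@H](Cl)[C@H](C)[C@H:8]1[O:3][C:5]2=O>>COC(=O)[C:1]1=[CH:8][C@@H](C)[C@H](Cl)[CH:2]=[CH:4]1.O=[C:5]=[O:3]`. C1 is doubly bonded to C4, a ring carbon that bears a hydrogen, and C4 is joined to C2. C2 stands next to the carbon with the chlorine and carries the carbonyl carbon C5. C8 stands next to the carbon with the methyl group, is joined to C1 and carries the ring oxygen O3. O3 and C5 form the two-atom bridge between C8 and C2.

What has to change in the drawing? C2-C5 breaks and C8-O3 breaks, and the bridge leaves as a separate molecule. In the six-membered ring, C1-C8 rises to a double bond, C2-C4 rises to a double bond, and C4-C1 drops to a single bond. In the departing molecule, O3-C5 rises to a double bond. As drawn, from left to right, this step is a retro-Diels-Alder loss of carbon dioxide from the bicyclic adduct of a 2-pyrone and an alkene.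

How high is the saddle point of this step, and which number is meant by "the barrier"? One and the same saddle point can be quoted in several ways, all of them correct. Unless something else is named, an energy here is an electronic energy at ωB97M-V/def2-TZVP on geometries from B3LYP-D3(BJ)/def2-SVP in the gas phase, and a barrier is counted from the reactant at its lowest located minimum. On that footing, the step faces a barrier in electronic energy above the reactant at its lowest located minimum at ωB97M-V/def2-TZVP//B3LYP-D3(BJ)/def2-SVP in the gas phase that comes to 38.9 kcal/mol.

What becomes of this number once zero-point energy enters? The step now shows a barrier in electronic energy with zero-point energy above the reactant at its lowest located minimum at ωB97M-V/def2-TZVP//B3LYP-D3(BJ)/def2-SVP in the gas phase that comes to 36.2 kcal/mol. Going from electronic energy to electronic energy with zero-point energy at B3LYP-D3(BJ)/def2-SVP in the gas phase lowers the barrier, counted from the reactant at its lowest located minimum, by 2.7 kcal/mol.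

The enthalpy of activation is the difference in heat content at constant pressure between the saddle point and the reactant. For this step, the calculation arrives at a barrier in enthalpy above the reactant at its lowest located minimum at ωB97M-V/def2-TZVP//B3LYP-D3(BJ)/def2-SVP in the gas phase that comes to 36.5 kcal/mol. Going from electronic energy to enthalpy at B3LYP-D3(BJ)/def2-SVP in the gas phase lowers the barrier, counted from the reactant at its lowest located minimum, by 2.4 kcal/mol.

Where does the free energy place the barrier? With every mode taken as harmonic, the step has a barrier in free energy (harmonic, 1 atm) above the reactant at its lowest located minimum at ωB97M-V/def2-TZVP//B3LYP-D3(BJ)/def2-SVP in the gas phase that comes to 35.8 kcal/mol. Going from electronic energy to free energy (harmonic, 1 atm) at B3LYP-D3(BJ)/def2-SVP in the gas phase lowers the barrier, counted from the reactant at its lowest located minimum, by 3.1 kcal/mol.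

What do the low modes do to this value? Their separate treatment leaves the step with a barrier in free energy (low modes after Grimme, 1 atm) above the reactant at its lowest located minimum at ωB97M-V/def2-TZVP//B3LYP-D3(BJ)/def2-SVP in the gas phase that comes to 35.8 kcal/mol.

And the standard state? Its change on the harmonic treatment brings a barrier in free energy (harmonic, 1 M) above the reactant at its lowest located minimum at ωB97M-V/def2-TZVP//B3LYP-D3(BJ)/def2-SVP in the gas phase that comes to 35.8 kcal/mol. With both changes in place, the saddle point stands at a barrier in free energy (low modes after Grimme, 1 M) above the reactant at its lowest located minimum at ωB97M-V/def2-TZVP//B3LYP-D3(BJ)/def2-SVP in the gas phase that comes to 35.8 kcal/mol.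

Where does the step lead? The step has a reaction energy in electronic energy between the minima at the two ends of the path at ωB97M-V/def2-TZVP//B3LYP-D3(BJ)/def2-SVP in the gas phase that comes to -5.4 kcal/mol. The path shows a reaction energy in electronic energy between the minima at the two ends of the path at B3LYP-D3(BJ)/def2-SVP in the gas phase that comes to -8.3 kcal/mol.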